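Which groups sit on the reacting atoms? The reaction as drawn is `N#CC[CH:8]=[CH2:1].C[C:7](=[O:5])[O:6][OH:9]>>N#CC[C@@H:8]1[CH2:1][O:9]1.C[C:7]([OH:5])=[O:6]`. In the alkene `[CH2:1]=[CH:8]CC#N`, C1 is a bare methylene end of the double bond. C8, the other end, carries one hydrogen and a methylene group, and that methylene separates C8 from the cyano group. In the peroxy acid `C[C:7](=[O:5])[O:6][OH:9]`, the chain runs from H9 to O9, from O9 to O6, and from O6 to C7. C7 carries a methyl group and the carbonyl oxygen O5.

Which atom crosses from one partner to the other? Comparing the two sides of the reaction gives O9. C1-O9 forms and C8-O9 forms, so O9 ends up bonded to both carbons of the former double bond. C1-C8 drops to a single bond. The product `N#CC[C@@H]1CO1` holds a three-membered ring of two carbons and one oxygen.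

What does O9 leave behind? O9-O6 breaks and O9-H9 breaks, so O9 arrives at the alkene carbons as a bare oxygen atom, with neither its peroxide partner nor its hydrogen.

Where does H9 go? H9-O5 forms, and O5 is the carbonyl oxygen of the peroxy acid as drawn. On the same carbon, C7-O5 drops to a single bond and O6-C7 rises to a double bond. The two oxygens on C7 have thus exchanged roles: in `C[C:7](=[O:6])[OH:5]`, O5 is the hydroxyl oxygen and O6 the carbonyl oxygen. The cyano group and the methyl group take part in no bond change, and all of these changes belong to the same step.

How high is the saddle point that carries them?

No structure was relaxed in a solvent: each number there rests on single points at the gas-phase geometries and is set against the gas phase; energies are electronic, at B3LYP-D3(BJ)/def2-SVP, the barrier counted from the complex of the two partners; 0.5 kcal/mol or less counts as about the same. The transfer of O9 to the alkene carries a barrier of 20.9 kcal/mol in the gas phase. The conductor-like model lowers the barrier by 3.0 kcal/mol in acetonitrile and lowers it by 1.6 kcal/mol in toluene. SMD lowers the barrier by 2.5 kcal/mol in acetonitrile and lowers it by 1.2 kcal/mol in toluene. For each solvent the two continuum models, the conductor-like one and SMD, give barriers within 0.5 kcal/mol of each other.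

Charges are IAO charges. The named atoms are C1 and C8 of the alkene and O9, H9, O6, C7 and O5 of the peroxy acid, and at them C1-O9, C8-O9 and H9-O5 form, O9-H9 and O9-O6 break, C1-C8 and C7-O5 drop to single bonds, and O6-C7 rises to a double bond. The named atoms bear about as much charge, whatever its sign, at the transition state as at the reactant end of the path. Take 100 steps computed alike whose named atoms bear about as much charge, signs aside, at the transition state: acetonitrile in the conductor-like model lowers the barrier in 55 of them, leaves it about the same in 33 and raises it in 12; this step is among the 55 with the lower barrier; in SMD acetonitrile lowers this step's barrier.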